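`CC[C:1]1=[CH:6][CH:2]=[CH:4]C1.C[CH:7]=[O:3]`

Two bonds have to be made: C4-C7 forms and C1-O3 forms. Nothing is broken outright. In the diene `CC[C:1]1=[CH:6][CH:2]=[CH:4]C1` the double bonds C4-C2 and C6-C1 each drop to a single bond, while C2-C6 between them rises to a double bond. In the aldehyde `C[CH:7]=[O:3]` the bond C7-O3 drops to a single bond. The product is the bicyclic ether `CC[C@@:1]12[CH:6]=[CH:2][C@@H:4](C1)[C@H:7](C)[O:3]2`, in which O3 sits on the carbon that bears the ethyl group and C7 keeps its methyl group.

What shape does the saddle point have? The reacting atoms C1, C6, C2, C4, C7 and O3 form a ring of six atoms, and the approach is endo.

How high is the barrier, and what has to be named along with the number? A convention comes before any energy: barriers are counted from the separated molecules; unless something else is named they are given in electronic energy, in the gas phase, at ωB97M-V/def2-TZVP//B3LYP-D3(BJ)/def2-SVP.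

What does that convention yield for this step? The saddle point stands at a barrier in electronic energy above the separated molecules at ωB97M-V/def2-TZVP//B3LYP-D3(BJ)/def2-SVP in the gas phase that comes to 18.5 kcal/mol.

From where else can the count begin? Two molecules that meet offer a second starting point. Taken from there, the same saddle point has a barrier in electronic energy above the complex of the two partners at ωB97M-V/def2-TZVP//B3LYP-D3(BJ)/def2-SVP in the gas phase that comes to 23.2 kcal/mol.

How far apart do the two starting points lie at the level of the geometries themselves? There, counted from the complex of the two partners the barrier in electronic energy at B3LYP-D3(BJ)/def2-SVP in the gas phase is 6.4 kcal/mol higher than counted from the separated molecules. One caution: in a basis of this size each partner borrows the other's basis functions once the two are close, which lowers the complex and the transition state by a few kcal/mol against the separated molecules (basis-set superposition).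

What do the other levels make of the same geometries? Side by side, with the saddle point and the minima on both sides kept as optimised at B3LYP-D3(BJ)/def2-SVP, the barrier in electronic energy above the separated molecules in the gas phase comes to 15.1 kcal/mol at B3LYP-D3(BJ)/def2-SVP, 21.0 kcal/mol at B3LYP/6-31G(d), 15.8 kcal/mol at M06-2X/6-31G(d) and 18.5 kcal/mol at ωB97M-V/def2-TZVP.

How does each of the two remaining levels stand against the level of the geometries? For one of them, set against B3LYP-D3(BJ)/def2-SVP, B3LYP/6-31G(d)//B3LYP-D3(BJ)/def2-SVP raises the barrier, counted from the separated molecules, by 6.0 kcal/mol, both in electronic energy in the gas phase. For the other, set against B3LYP-D3(BJ)/def2-SVP, M06-2X/6-31G(d)//B3LYP-D3(BJ)/def2-SVP moves the barrier, counted from the separated molecules, by 0.7 kcal/mol, which counts as about the same, both in electronic energy in the gas phase.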